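The forecaster thought first of a shift of one carbon group between the two nitrogens of a nitrogen-carbon-nitrogen unit. The drawn structures are the reactant `[H]/[N:1]=[C:9](/O)[N:3](O)[C:2](=C)N` and the product `C=[C:2](N)[NH:1]/[C:9](O)=[N:3]/O`. In the reactant, C2 carries a methylene end and an amino group and is bonded to N3, the nitrogen that bears a hydroxyl group. C9 carries a hydroxyl group of its own and sits between N3 and N1. In the product, C2 is bonded to N1. So N3-C2 breaks and C2-N1 forms. C9-N1 drops to a single bond, and N3-C9 rises to a double bond. The four reacting atoms C2, N1, C9 and N3 make a ring of four at the saddle point.

The forecaster reasoned that C2 would have to bridge both nitrogens at once in this small ring. It reasoned that the migrating carbon would have a single orbital to share between two partners, and that the neighbouring double-bond system would give the arrangement scant support. A shift of this kind was therefore expected to be difficult. The forecaster thought that the amino group and the methylene end on C2 would help that carbon tolerate partial detachment from N3. It thought that the hydroxyl group on N3 would make this nitrogen a better leaving group. Both effects were expected to ease the climb only slightly. The forecaster judged that reactant and product should be close in stability, so that neither side would tilt the saddle point. The transition state was thus expected to be central, with C2 roughly equally distant from the two nitrogens. The forming bond was expected to be slightly the longer of the two.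

Now to what the calculation gives for the geometry. The saddle point shows C2-N1 at 2.01 Å and N3-C2 at 1.95 Å at the transition state. For what follows, charges are IAO charges and bond orders are Wiberg bond orders in the IAO basis, at B3LYP-D3(BJ)/def2-SVP on the data set's geometries. On how far each bond has come: C2-N1 stands at 35% of its change in bond order at the transition state, and N3-C2 stands at 60% of its change in bond order. For the pair, the two forming and breaking bonds have made 48% of their change in bond order on average. The two bonds inside the core show an N3-C9 bond order of 1.33 and a C9-N1 bond order of 1.47.

For the heights, energies are given in electronic energy at B3LYP-D3/TZVP in the gas phase, unless something else is named, and a barrier is counted from the reactant as the data set optimised it on its own. The energies are the RGD1 data set's own, at B3LYP-D3/TZVP; the set assigned the saddle point to this reaction with a trained classifier and reports no path followed from it at a DFT level; bond orders and charges are ours, at B3LYP-D3(BJ)/def2-SVP on the data set's geometries. The calculation gives a 59.6 kcal/mol barrier in electronic energy at B3LYP-D3/TZVP in the gas phase (above the reactant as the data set optimised it on its own). For the balance of the two sides it gives a reaction energy of -0.2 kcal/mol in electronic energy at B3LYP-D3/TZVP in the gas phase (between the molecules of the two sides, each as the data set optimised it on its own). The way back has a reverse barrier of 59.9 kcal/mol in electronic energy at B3LYP-D3/TZVP in the gas phase (above the product as the data set optimised it on its own).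

The verdicts come item by item. On the look of the saddle point: the blind forecast that the transition state would be central holds: the saddle point is central. On one of the two distances: the blind forecast of 1.98 Å for C2-N1 at the transition state came out 0.03 Å too short, which counts as a hit. On the other distance: the forecast of 1.92 Å for N3-C2 came out 0.03 Å too short, which counts as a hit. On the height of the climb: the blind forecast of 42.0 kcal/mol for the barrier in electronic energy at B3LYP-D3/TZVP in the gas phase (above the reactant as the data set optimised it on its own) came out 17.6 kcal/mol too low.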